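`N[CH:6]([C:9](=[O:8])[OH:4])[C:3](=O)O`

Four atoms make up the ring in which the bonds change at the saddle point: C3, O4, C9 and C6. The starting material is `N[CH:6]([C:9](=[O:8])[OH:4])[C:3](=O)O`, an amino group and two acid groups on one carbon, C6. With labels it reads `N[CH:6]([C:9](=[O:8])[OH:4])[C:3](=O)O`. One acid carbon is C9, which carries the carbonyl oxygen O8 and the hydroxyl oxygen O4. The other acid carbon is C3.

The products are `N[CH:6]=[C:9]=[O:8]` and `O=[C:3](O)[OH:4]`. To get there the hydroxyl group on O4 has to change hands. C3-O4 forms. C9-O4 breaks. C6-C3 breaks as well, and that sets the second fragment free. In the drawn product C6-C9 rises to a double bond, so C9 ends up doubly bonded on both sides, to C6 and to O8.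

Two bonds break and one forms in a single step. How high is the climb for such a swap, and how does the number depend on the level at which it is evaluated? The saddle point and the minima on both sides were optimised at B3LYP-D3(BJ)/def2-SVP; every other level is a single point on those structures. A word on bookkeeping: barriers are counted from the minimum at the reactant end of the path; unless something else is named they are given in electronic energy, in the gas phase, at B3LYP-D3(BJ)/def2-SVP.

At the geometry's own level the calculation finds a barrier of 81.1 kcal/mol in electronic energy above the minimum at the reactant end of the path at B3LYP-D3(BJ)/def2-SVP in the gas phase. Across the step stands a reaction energy of 26.7 kcal/mol in electronic energy between the minima at the two ends of the path at B3LYP-D3(BJ)/def2-SVP in the gas phase.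

What does the dispersion term contribute? Leaving it out yields a barrier of 81.3 kcal/mol in electronic energy above the minimum at the reactant end of the path at B3LYP/def2-SVP//B3LYP-D3(BJ)/def2-SVP in the gas phase. Said as a difference, at B3LYP-D3(BJ)/def2-SVP, in electronic energy, the D3(BJ) dispersion term moves the barrier, counted from the minimum at the reactant end of the path, by 0.1 kcal/mol, which counts as about the same. The matching energy of the step is a reaction energy of 24.8 kcal/mol in electronic energy between the minima at the two ends of the path at B3LYP/def2-SVP//B3LYP-D3(BJ)/def2-SVP in the gas phase.

Next come the two levels with another basis set. One of them returns a barrier of 77.8 kcal/mol in electronic energy above the minimum at the reactant end of the path at M06-2X/def2-TZVP//B3LYP-D3(BJ)/def2-SVP in the gas phase. Against the geometry's own level, going from B3LYP-D3(BJ)/def2-SVP to M06-2X/def2-TZVP//B3LYP-D3(BJ)/def2-SVP, in electronic energy in the gas phase, lowers the barrier, counted from the minimum at the reactant end of the path, by 3.4 kcal/mol. For the step as a whole it has a reaction energy of 26.4 kcal/mol in electronic energy between the minima at the two ends of the path at M06-2X/def2-TZVP//B3LYP-D3(BJ)/def2-SVP in the gas phase.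

The remaining level comes out with a barrier of 77.0 kcal/mol in electronic energy above the minimum at the reactant end of the path at ωB97M-V/def2-TZVP//B3LYP-D3(BJ)/def2-SVP in the gas phase. Its value across the step is a reaction energy of 27.8 kcal/mol in electronic energy between the minima at the two ends of the path at ωB97M-V/def2-TZVP//B3LYP-D3(BJ)/def2-SVP in the gas phase. As for the shift, going from B3LYP-D3(BJ)/def2-SVP to ωB97M-V/def2-TZVP//B3LYP-D3(BJ)/def2-SVP, in electronic energy in the gas phase, lowers the barrier, counted from the minimum at the reactant end of the path, by 4.2 kcal/mol.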